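The bonds that have to be made and broken in this step are named by the atom labels of the reaction `CC(=O)O/[C:3](=[CH:8]\CCC[CH:7]=[CH2:4])[CH:9]=[CH2:2]>>CC(=O)O[C:3]1=[CH:9][CH2:2][CH2:4][C@H:7]2CCC[C@@H:8]21`. As drawn, from left to right, this step is an intramolecular Diels-Alder reaction. Two bonds have to be made, C8-C7 and C2-C4, and no bond breaks outright. The reactant `[CH2:4]=[CH:7]CCC/[CH:8]=[C:3](/[CH:9]=[CH2:2])OC(C)=O` is an open carbon chain with a diene at one end and a terminal alkene at the other. The diene runs through C2, C9, C3 and C8, with double bonds at C9-C2 and C8-C3, joined by the single bond C3-C9. Its two ends differ. C2 is a methylene end with no substituent, whereas C8 bears one hydrogen and a tether of three methylene groups. Of the two inner diene atoms, C9 bears one hydrogen, and C3 bears no hydrogen and carries the acetoxy group through its oxygen. The tether ends at C7, which bears one hydrogen and is double-bonded to C4, a methylene end. The carbonyl and the methyl group of the acetoxy group lie outside the six reacting carbon atoms. As C8-C7 and C2-C4 form, C8-C3 drops to a single bond, C9-C2 drops to a single bond and C7-C4 drops to a single bond, while C3-C9 rises to a double bond. The product `CC(=O)O[C:3]1=[CH:9][CH2:2][CH2:4][C@H:7]2CCC[C@H:8]12` has a new six-membered ring of C3, C9, C2, C4, C7 and C8, fused at the new C8-C7 bond to a new five-membered ring closed by the tether. C3 bears the acetoxy group on the ring double bond, and C7 and C8 are stereocentres, each bearing one hydrogen. Both barriers are electronic energies in the gas phase, counted from the reactant at its lowest located minimum, on geometries from B3LYP-D3(BJ)/def2-SVP. Between B3LYP/def2-SVP and B3LYP-D3(BJ)/def2-SVP this step's barrier moves by -4.1 kcal/mol: from 28.6 kcal/mol to 24.5 kcal/mol. Over 329 steps of the class, computed alike, that change has a median of -7.3 kcal/mol; its middle eight tenths run from -9.0 kcal/mol to -4.6 kcal/mol: this step lies over the upper end of that span. Add the class's median to a barrier at B3LYP/def2-SVP: in eight of ten or more of these steps the sum lay within 2.7 kcal/mol of the barrier at B3LYP-D3(BJ)/def2-SVP; on a next step of the class allow for as much. This step's own sum, 21.3 kcal/mol, misses its barrier at B3LYP-D3(BJ)/def2-SVP by 3.2 kcal/mol: more than the allowance.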